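A: Here is the step: `C1[C@@H]2[N:8]([C@H](N(C2=O)c2ccc([N+](=O)[O-])cc2)C)CC1.[Br:6][CH2:3]C=C>>C=C[CH2:3][N@+:8]12CCC[C@H]1C(=O)N(c1ccc([N+](=O)[O-])cc1)[C@@H]2C.[Br-:6]`. N8-C3 forms and C3-Br6 breaks.

B: What can we read off the structures around those two bonds?

A: The substrate is two fused five-membered rings. N8 is a fusion atom with three carbon neighbours, and in the product it has four neighbours and a formal positive charge. C3 is the methylene carbon of the allyl bromide, next to the vinyl group, and Br6 appears in the product as bromide. The step is an SN2 attack on an alkyl halide by a tertiary amine.

B: One saddle point, then, but how many barriers can be quoted for it? Which kind of energy is meant, and what is the zero?

A: For this conversation, the scale is gas-phase electronic energy, from the isolated molecules, unless noted. The origin of energies and coordinates is OrbMol v2, which is a neural network potential. This step has a barrier of 28.1 kcal/mol above the isolated molecules, in electronic energy. The barrier is that of a single initial conformer.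

B: That is bare electronic energy. What comes next on the ladder?

A: Free energy, with the low modes treated after Grimme. That treatment scores each vibration between a plain oscillator and a free rotor, and the softer the vibration, the closer to the rotor.

B: What does that do to the number?

A: In free energy (1 atm, 298 K, low modes treated after Grimme), the barrier from the isolated molecules is 14.6 kcal/mol above its value in electronic energy. This step carries a barrier of 42.7 kcal/mol above the isolated molecules, in free energy.

B: Is there a second zero for the same saddle point?

A: Yes, the two partners supply one. The saddle point then stands at a barrier of 33.4 kcal/mol above the complex of both partners, in electronic energy. Counting from the complex of the two partners instead of the separate molecules puts 5.3 kcal/mol on the electronic barrier.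

B: And in free energy, from that same zero?

A: There the step has a barrier of 35.4 kcal/mol above the complex of both partners, in free energy. The potential stands in for ωB97M-V with def2-TZVPD.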